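Notes to self on the ring closure of `N=[C:3]=[N:5]/[CH:1]=[CH:2]/N` to `[H]/N=[C:3]1\[N:5]=[CH:1][CH:2]1N`.

Start with what sits where. C2 is one end of the alkene C1-C2 and carries an amino group. C1 is bonded to N5, and N5 is one of the two nitrogens on the cumulated carbon C3. The other nitrogen on C3 is a terminal imine nitrogen with one hydrogen, and it stays outside the ring. The chain C2, C1, N5, C3 has four atoms, so joining its ends gives a four-membered ring. C2-C3 forms, and that is the only new bond. As drawn, C1-C2 drops to a single bond, C1-N5 rises to a double bond, and N5-C3 drops to a single bond. The reacting atoms at the transition state make up a ring of four atoms.

What would one expect from the drawings alone? The forecaster reasoned that the amino group should push electron density toward C2 (a mistake, since an amino group on an alkene enriches the far carbon, here C1), and that C3 should accept it with the help of its two nitrogens. It thought that this polar help would bring the barrier down, but it expected the cost of bending the cumulene and closing a small ring to remain. The forecaster argued that the product ring's penalty would build up along the way, so it expected the transition state to lie toward the product side. The forecaster reasoned that there would be no proton transfer and no hidden intermediate, so the bond formation and the pi reorganisation should run as a single event.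

Conventions, noted once: the level is B3LYP-D3(BJ)/def2-SVP in the gas phase and the energies are given in electronic energy, unless something else is named; a barrier is counted from the minimum at the reactant end of the path. Also, by bond order is meant the Wiberg bond order in the IAO basis, by charge the IAO charge.

Now walk the path from the reactant end and keep an eye on the gap between the two chain ends. On the way up, 26% into the stretch of the path in which the bonds change, the electronic energy at B3LYP-D3(BJ)/def2-SVP in the gas phase stands at 40.0 kcal/mol above the minimum at the reactant end of the path; C2-C3 is 2.15 Å long (bond order 0.27). Where is the top? The calculation says that the transition state lies at 39% of the stretch of the path in which the bonds change. On that position: the blind forecast that the transition state would be late does not hold: judged by how far the bond changes have come, the transition state is central.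

The height of the top is the next thing to write down. The calculation gives a barrier of 42.5 kcal/mol in electronic energy above the minimum at the reactant end of the path at B3LYP-D3(BJ)/def2-SVP in the gas phase. On the same geometries it also gives a barrier of 38.1 kcal/mol in electronic energy above the minimum at the reactant end of the path at ωB97M-V/def2-TZVP//B3LYP-D3(BJ)/def2-SVP in the gas phase. On the height, the blind forecast of 32.0 kcal/mol for the barrier in electronic energy above the minimum at the reactant end of the path at B3LYP-D3(BJ)/def2-SVP in the gas phase came out 10.5 kcal/mol too low.

Past the top, look at the new bond again on the product side. There, 75% into the stretch of the path in which the bonds change, the electronic energy at B3LYP-D3(BJ)/def2-SVP in the gas phase stands at 30.8 kcal/mol above the minimum at the reactant end of the path; C2-C3 is 1.77 Å long (bond order 0.78).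

Last question: how many events does the path hold? On that count, the blind forecast that the path would run in one stage holds: along the path the bonds change in one stage.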